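`CC(C)Oc1cnc[c:2]([N:7]=[N+:5]=[N-:9])[n:1]1`

The ring of the reactant has six atoms, four carbons and two nitrogens, and the two nitrogens stand opposite each other. One of them is N1. Its neighbours in the ring are C2 and a carbon that bears an isopropoxy group through oxygen. C2 carries the azide group, bound through N7; the chain runs on through N5 to the terminal N9. N5 bears a formal positive charge and N9 a formal negative charge. The two remaining ring carbons each bear one hydrogen. C2 and N1 are bonded to each other, so the azide chain stands on the carbon next to the ring nitrogen that it reaches. The step as drawn, with labels on the reacting atoms, is `CC(C)Oc1cnc[c:2]([N:7]=[N+:5]=[N-:9])[n:1]1>>CC(C)Oc1cnc[c:2]2[n:7][n:5][n:9][n:1]12`. As drawn, from left to right, this step is an azide-tetrazole ring closure. In the drawing N1-N9 forms, and nothing leaves the molecule. The product has a ring of five atoms fused to the ring of six; the new ring holds four nitrogens and one carbon, and no formal charges remain. The isopropoxy group stands on the same carbon at both ends.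

What remains open is what the energy does along the path and where on it the transition state lies. Bond orders are Wiberg bond orders in the IAO basis. Unless something else is named, barriers are counted from the minimum at the reactant end of the path and given in electronic energy, in the gas phase, at B3LYP-D3(BJ)/def2-SVP. What do N1 and N9 show near the start of the stretch in which the bonds change? Once 3% of the stretch of the path in which the bonds change lies behind, the electronic energy at B3LYP-D3(BJ)/def2-SVP in the gas phase has come to 15.3 kcal/mol above the minimum at the reactant end of the path; N1-N9 measures 2.41 Å (bond order 0.09). Where does the transition state lie? 55% of the stretch of the path in which the bonds change lies before the transition state. How far has N1-N9 come at that point? Early or late is judged here by the bond order: the forming bond has come 45% of its way at the transition state (early under 40%, late over 60%), which makes it central; the place on the way, in per cent of the stretch, is a second measure. How high is that transition state? The calculation gives a barrier of 24.2 kcal/mol above the minimum at the reactant end of the path, in electronic energy at B3LYP-D3(BJ)/def2-SVP in the gas phase. Beside it stands a barrier of 23.3 kcal/mol above the minimum at the reactant end of the path, in electronic energy at ωB97M-V/def2-TZVP//B3LYP-D3(BJ)/def2-SVP in the gas phase. The path runs in one stage. At which place on the stretch is N1-N9 half changed? N1-N9 is half changed at 60% of the stretch of the path in which the bonds change. Toward the close of the stretch, N1-N9 is again the bond to look at. Once 97% of the stretch of the path in which the bonds change lies behind, the electronic energy at B3LYP-D3(BJ)/def2-SVP in the gas phase has come to 14.0 kcal/mol above the minimum at the reactant end of the path; N1-N9 measures 1.42 Å (bond order 1.10). The point at 97% of that stretch is not the path's end: its energy stands 3.5 kcal/mol above the minimum at the product end of the path. For the step, the calculation arrives at a reaction energy of 10.5 kcal/mol between the minima at the two ends of the path, in electronic energy at B3LYP-D3(BJ)/def2-SVP in the gas phase.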